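`[H]/N=C(\C)[CH:1](C)[N+:2]#[C-:4]`

Read off the drawing, C1 carries an isocyano group through N2, and right next to C1 stands an imine carbon: `[H]/N=C(\C)[CH:1](C)[N+:2]#[C-:4]>>[H]/N=C(\C)[CH:1](C)[C:4]#[N:2]`. What changes in this step is this: a carbon-carbon bond forms and a carbon-nitrogen bond breaks; the class of this step holds steps that start from one molecule, taken from a public data set and computed anew, that share one pattern of such changes with it. The class takes in which changing bonds share an atom and leaves out all else in a structure; in size the members go up to 10 non-hydrogen atoms.

The reactant `[H]/N=C(\C)[CH:1](C)[N+:2]#[C-:4]` is an acyclic molecule with seven non-hydrogen atoms, and three of them react: C1, N2 and C4. C1 is a saturated carbon with four different neighbours: a hydrogen, a methyl group, the imine carbon and N2. The drawing gives no configuration there. The imine carbon carries a second methyl group and a double bond to a nitrogen that bears a hydrogen. N2 has a formal positive charge and two neighbours, C1 and C4, and a triple bond joins it to C4. C4 has a formal negative charge and N2 as its single neighbour, so it is the terminal atom of the group. Both changing bonds share C1: C1-C4 forms and C1-N2 breaks, in the same step. The product `[H]/N=C(\C)[CH:1](C)[C:4]#[N:2]` is a nitrile: C1 now bears a cyano group through C4, C4 has two neighbours, N2 has one and is the terminal atom, and neither of them carries a formal charge.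

Measured from the minimum at the reactant end of the path, the two barriers share one level, B3LYP-D3(BJ)/def2-SVP, which also gave geometries and harmonic frequencies; the gas counts as ideal, 1 atm, 298.15 K; in this class one molecule passes through the saddle point. A free energy of activation holds more than the electronic barrier: the changes in zero-point energy and thermal enthalpy, and the entropy change times minus the temperature. The electronic barrier of this step, 44.6 kcal/mol, becomes 42.9 kcal/mol in free energy: the correction amounts to -1.7 kcal/mol. 135 steps counted for the class: a median correction of -1.6 kcal/mol, four in five between -3.1 kcal/mol and -0.2 kcal/mol; this step's correction lies inside that range. An estimate for a further step of the class: its electronic barrier with 1.6 kcal/mol taken off, give or take 1.5 kcal/mol; at least four counted steps in five bear that out. Applied here the rule yields 43.0 kcal/mol, the calculation 42.9 kcal/mol; that leaves 0.1 kcal/mol, which is inside the margin.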